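`C[N-:1][N+:3]#[C:2]C(F)(F)F.C1CC([CH:7]=[CH2:6])C1`

Let us start with the ring of five atoms in which the bonds change: N1, N3, C2, C7 and C6. On the board the step reads `C[N-:1][N+:3]#[C:2]C(F)(F)F.C1CC([CH:7]=[CH2:6])C1>>C[N:1]1[N:3]=[C:2](C(F)(F)F)[C@H:7](C2CCC2)[CH2:6]1`. The step drawn here, read from left to right, is a 1,3-dipolar cycloaddition of a nitrile imine to an alkene.

We take the nitrile imine atom by atom. N1 carries a methyl group and a formal negative charge. N3 carries a formal positive charge and stands between N1 and C2. C2 carries the trifluoromethyl group. These three atoms form an open chain, with N1 and C2 at its two ends. In the alkene, C7 and C6 are the two carbons of the double bond: C7 bears the cyclobutyl group and one hydrogen, and C6 is a methylene end.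

The drawing asks for two new bonds. C2-C7 forms, and N1-C6 forms, so the open chain and the alkene close into one ring. C2-N3 is drawn triple on the left and double on the right. C7-C6 drops to a single bond. On the right, the formal charges are gone, N1 still holds its methyl group, C2 its trifluoromethyl group and C7 its cyclobutyl group, and all three groups now hang on the new ring.

We follow the path from the left of the drawing to the right. Two conventions go on the board.

Unless the sentence names something else, read every energy as electronic energy at B3LYP-D3(BJ)/def2-SVP in the gas phase and every barrier as measured from the complex of the two partners. Bond orders are Wiberg bond orders in the IAO basis.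

We put our fingers on C2 and C7, and on N1 and C6, the two pairs of atoms that the new bonds join. Once 2% of the stretch of the path in which the bonds change lies behind, the electronic energy at B3LYP-D3(BJ)/def2-SVP in the gas phase has come to 4.3 kcal/mol above the complex of the two partners; C2-C7 measures 2.72 Å (bond order 0.06), N1-C6 measures 2.78 Å (0.05).

Where does the transition state lie? 35% of the stretch of the path in which the bonds change lies before the transition state.

How high does it stand? The climb to it comes out as a 7.4 kcal/mol barrier in electronic energy above the complex of the two partners at B3LYP-D3(BJ)/def2-SVP in the gas phase. Right beside that stands a 10.5 kcal/mol barrier in electronic energy above the complex of the two partners at ωB97M-V/def2-TZVP//B3LYP-D3(BJ)/def2-SVP in the gas phase.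

And how does the transition state rate by bond order? At the transition state the two forming bonds stand, on average, at 22% of their change in bond order; under 40% counts as early and over 60% as late, so it is early; the per cent of the stretch measures something else, the place on the way. The path runs in one stage.

Now we go back to the same two pairs, C2 with C7 and N1 with C6, on the other side of the transition state. Once 74% of the stretch of the path in which the bonds change lies behind, the electronic energy at B3LYP-D3(BJ)/def2-SVP in the gas phase has come to 14.2 kcal/mol below the complex of the two partners; C2-C7 measures 1.85 Å (bond order 0.78), N1-C6 measures 2.00 Å (0.69).

The point at 74% of that stretch is not the path's end: its energy stands 51.7 kcal/mol above the minimum at the product end of the path. The calculation gives a reaction energy of -65.9 kcal/mol in electronic energy between the minima at the two ends of the path at B3LYP-D3(BJ)/def2-SVP in the gas phase.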